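In `CC(C)(C)Oc1ccc(-[c:8]2[n:2][s:5][c:9](=O)[o:6]2)s1>>CC(C)(C)Oc1ccc([C:8]#[N+:2][S-:5])s1.O=[C:9]=[O:6]`, the reacting carbon C8 carries a thiophene ring, whose other carbon beside the ring sulfur bears a tert-butoxy group. The step drawn here, read from left to right, is a loss of carbon dioxide from a 1,3,4-oxathiazol-2-one to a nitrile sulfide. The reactant `CC(C)(C)Oc1ccc(-[c:8]2[n:2][s:5][c:9](=O)[o:6]2)s1` holds a five-membered ring made up of C8, N2, S5, C9 and O6, in that order around the ring. C8 is bonded to N2 and O6 within this ring and to the thiophene outside it. C9 is bonded to S5 and O6 and bears an exocyclic carbonyl oxygen, which has no label. Neither N2 nor S5 bears a substituent: N2 is bonded to C8 and S5, and S5 to N2 and C9. The reactant holds two sulfur atoms, S5 and the unlabelled sulfur of the thiophene, and three oxygen atoms, O6, the carbonyl oxygen and the oxygen of the tert-butoxy group. Two bonds break, C8-O6 and S5-C9. These two cuts divide the five-membered ring into two fragments, one with C8, N2 and S5 and the other with C9 and O6. The thiophene ring and the tert-butoxy group are drawn unchanged on both sides. In `CC(C)(C)Oc1ccc([C:8]#[N+:2][S-:5])s1`, C8-N2 rises to a triple bond, N2 carries a formal positive charge, and S5 stands terminal with a formal negative charge. In `O=[C:9]=[O:6]`, C9-O6 rises to a double bond, and C9 keeps its carbonyl oxygen as the second doubly bonded oxygen. Geometries from B3LYP-D3(BJ)/def2-SVP; on them electronic energies in the gas phase, barriers from the reactant at its lowest located minimum. The barrier of this step: 33.2 kcal/mol at B3LYP-D3(BJ)/def2-SVP; 32.0 kcal/mol at B3LYP-D3(BJ)/def2-TZVP; the move, -1.2 kcal/mol. Its class, 97 steps computed alike, has a median of -0.6 kcal/mol for that change, with eight of ten from -0.8 kcal/mol to -0.3 kcal/mol: this step lies under the lower end of that span. A next step of this class computed alike: its barrier at B3LYP-D3(BJ)/def2-SVP plus the class's median, give or take 0.3 kcal/mol, is what to expect at B3LYP-D3(BJ)/def2-TZVP: it held in eight of ten or more of these steps. Tried on this step: 32.6 kcal/mol expected, 32.0 kcal/mol found at B3LYP-D3(BJ)/def2-TZVP: off by 0.6 kcal/mol, outside the allowance. With the geometries unchanged, a better level, ωB97M-V/def2-TZVP, gives this step a barrier of 40.6 kcal/mol.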